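In `C[C-:7](O)/[NH+:4]=[CH:5]\N.[CH4:8]>>C[C:7](O)([NH:4][CH2:5]N)[CH3:8]`, where C7-C8 and C5-H8 have to be made and C8-H8 has to be broken, how much does the barrier differ between two kinds of calculation, and what can I carry to a next step?

This step is classed by the bonds that change in it: a carbon-carbon bond forms, a carbon-hydrogen bond forms, a carbon-hydrogen bond breaks and a carbon-nitrogen double bond becomes a single bond; the other members are steps that start from two molecules, taken from a public data set and computed anew, that share this pattern. In the steps of one class the same bonds change and the same ones share an atom; the members have at most 10 non-hydrogen atoms.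

Let us read the two molecules slowly. One is `C[C-:7](O)/[NH+:4]=[CH:5]\N`, an open chain with formal charges on two neighbouring atoms. C7 carries the negative charge, and it also bears a methyl group and a hydroxyl group. N4, bonded to C7, carries the positive charge and one hydrogen. N4 is double-bonded to C5, and C5 bears one hydrogen and an amino group. The other molecule is methane, `[CH4:8]`, whose carbon is C8 and one of whose four hydrogens is H8. C8 parts from H8 and joins C7, and H8 joins C5. The two carbons that receive an atom, C7 and C5, are both bonded to N4. C5-N4 drops to a single bond. The product is `C[C:7]([CH3:8])(O)[NH:4][CH2:5]N`, with no formal charge left: C7 now bears two methyl groups, the hydroxyl group and N4; N4 is a neutral nitrogen with one hydrogen; C5 bears two hydrogens, one of them the former H8, and the amino group.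

The geometries come from B3LYP-D3(BJ)/def2-SVP; the barriers, electronic energies in the gas phase, count from the separated molecules. Between M06-2X/def2-TZVP and ωB97M-V/def2-TZVP this step's barrier moves by -0.6 kcal/mol: from 32.8 kcal/mol to 32.2 kcal/mol. That move has a median of -1.2 kcal/mol in its class (78 steps computed alike) and runs from -1.8 kcal/mol to -0.5 kcal/mol in eight of ten: this step lies inside that span. What carries over to a next step computed alike is the barrier at M06-2X/def2-TZVP plus the class's median, with an allowance of 0.7 kcal/mol, as an estimate of the barrier at ωB97M-V/def2-TZVP: of the steps counted, eight of ten or more bear that out. If nothing is added, this step's barrier at M06-2X/def2-TZVP is 0.6 kcal/mol off the one at ωB97M-V/def2-TZVP; the class's median added gives a sum of 31.6 kcal/mol, 0.6 kcal/mol away: within the allowance. This step is one of the 78 steps counted.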